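What bonds change in the step `C[BH-:4](C)[O+:3]=[C:8](C)CC1OCCO1>>C[B:4](C)[O:3][C@H:8](C)CC1OCCO1`, and where does the computed result for this step stand in its class?

The bond to be made is H4-C8, and the bond to be broken is B4-H4. The step drawn here, read from left to right, is a hydride shift from boron to carbon in the Lewis adduct of a borane and a carbonyl compound.

The reactant is the adduct of dimethylborane with a ketone. Its B4 carries two methyl groups and H4, bears a formal negative charge and is bonded to O3, which bears a formal positive charge. O3 is double-bonded to C8, and C8 carries a methyl group and a methylene group. That methylene group ends in a five-membered ring of three carbons and two oxygens, with both oxygens bonded to the ring carbon that carries it.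

The product is a neutral borinic ester with no formal charges. C8-O3 drops to a single bond. B4 has three substituents, its two methyl groups and O3, and O3 has two, B4 and C8. C8 is drawn as a stereocentre of one defined configuration, bearing the former H4, O3, a methyl group and the methylene group.

Electronic energies in the gas phase are used throughout; reaction energies are differences between the reactant and the product, each at its lowest located minimum; the geometries come from B3LYP-D3(BJ)/def2-SVP and stay the same at both levels. This step's reaction energy reads -41.2 kcal/mol at B3LYP-D3(BJ)/def2-SVP and -40.1 kcal/mol at B3LYP-D3(BJ)/def2-TZVP: a shift of +1.1 kcal/mol. Within the class, over 253 counted steps, the shift has a median of +1.1 kcal/mol, eight of ten from +0.3 kcal/mol to +1.5 kcal/mol; among those counted, this step lies inside that span. With a further step of this class in hand, the class's rule gives its reaction energy at B3LYP-D3(BJ)/def2-TZVP as the one at B3LYP-D3(BJ)/def2-SVP plus 1.1 kcal/mol, allowing 0.8 kcal/mol, that span's farthest reach from its median; that margin is on the change of level alone. On this step -41.2 kcal/mol plus 1.1 kcal/mol gives -40.1 kcal/mol, which is the value computed at B3LYP-D3(BJ)/def2-TZVP to the tenth.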